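The forecaster could not see a single number of the calculation. It could see the structures, the bonds that change, the level and the medium.

The drawn step is `CO[C:4]1=[CH:5][C@@H:2]2[C:10](=O)[O:9][C@H:11]1[C:8](C=O)=[C:7]2C>>CO[c:4]1[cH:5][cH:2][c:7](C)[c:8](C=O)[cH:11]1.O=[C:10]=[O:9]`.

The step drawn here, read from left to right, is a retro-Diels-Alder loss of carbon dioxide from the bicyclic adduct of a 2-pyrone and an alkyne.

What does the drawing hold? A six-membered carbon ring runs through C2, C5, C4, C11, C8 and C7. It carries a methoxy group on C4, a formyl group on C8 and a methyl group on C7. C4 and C5 are joined by a drawn double bond, and so are C7 and C8. A bridge spans C2 and C11, made of the carbonyl carbon C10 and the ring oxygen O9. Two bonds break, C2-C10 and C11-O9, and the bridge leaves as carbon dioxide. The carbon ring that remains is a benzene ring, with its three groups still on C4, C7 and C8.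

What did the forecaster make of this? The forecaster reasoned that a bridge of this kind should leave under mild heating. It thought that the methoxy group on C4 and the conjugated formyl group on C8 should bring the barrier down slightly. It pictured them stabilizing partial charge at the breaking carbon-oxygen end, which is probably mistaken, as the formyl group is an acceptor and neither group is placed to share a positive charge at C11 by resonance.

The two breaking bonds were expected to differ. The forecaster judged the carbon-oxygen bond to be the weaker and more polar of the two. It mistakenly expected positive character at C11 to be relayed through the C4-C5 double bond and the methoxy oxygen; such charge can spread to C5, but not to the methoxy group, which sits on the middle carbon of that allyl unit. It reasoned that C2-C10 would be a plainer carbon-carbon bond still partly held by the forming carbon dioxide. It expected C11-O9 to be stretched considerably more than C2-C10, with both beyond normal single bonds and short of full separation.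

And the look of the transition state? The forecaster argued that the bonds would have to stretch substantially before the new benzene ring gave any stabilization. It concluded that the transition state would be central.

How high is the climb? The level is ωB97M-V/def2-TZVP//B3LYP-D3(BJ)/def2-SVP in the gas phase and the energies are given in free energy (harmonic, 1 atm), unless something else is named; a barrier is counted from the minimum at the reactant end of the path. For the step as a whole, the calculation arrives at a reaction energy in free energy (harmonic, 1 atm) between the minima at the two ends of the path at ωB97M-V/def2-TZVP//B3LYP-D3(BJ)/def2-SVP in the gas phase that comes to -53.2 kcal/mol. In the calculation, keeping the structures of the saddle point and of the minima on both sides as B3LYP-D3(BJ)/def2-SVP gave them, the barrier in free energy (harmonic, 1 atm) above the minimum at the reactant end of the path in the gas phase is 13.4 kcal/mol at B3LYP-D3(BJ)/def2-SVP, 19.2 kcal/mol at M06-2X/6-31G(d), 18.1 kcal/mol at M06-2X/def2-TZVP, 16.5 kcal/mol at ωB97X-D/6-311+G(d,p) and 17.9 kcal/mol at ωB97M-V/def2-TZVP. The blind forecast of 24.0 kcal/mol for the barrier in free energy (harmonic, 1 atm) above the minimum at the reactant end of the path at ωB97M-V/def2-TZVP//B3LYP-D3(BJ)/def2-SVP in the gas phase lies 6.1 kcal/mol over the calculated value.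

What length does the carbon-carbon bridge bond reach? The optimised structures have a C2-C10 distance of 1.55 Å at the reactant end of the path, and then a C2-C10 distance of 1.74 Å at the transition state. The forecast of 2.05 Å for C2-C10 is 0.31 Å longer than the calculated value.

What length does the carbon-oxygen bond reach? Here the computed path starts from a C11-O9 distance of 1.46 Å at the reactant end of the path and comes to a C11-O9 distance of 1.91 Å at the transition state. The forecast of 2.20 Å for C11-O9 is 0.29 Å longer than the calculated value.

What motion crosses the saddle point? The structure there has a single imaginary frequency of 583i cm-1. Of the stretching of the two breaking bonds in the imaginary mode, C2-C10 makes up 43%. Of the stretching of the two breaking bonds in the imaginary mode, C11-O9 makes up 57%.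

What happens to the bonds of the ring and the bridge? Bond orders are Wiberg bond orders in the IAO basis and charges are IAO charges, at B3LYP-D3(BJ)/def2-SVP. Of the two double bonds drawn in the ring, the saddle point has C5-C4 with a bond order of 1.61 at the transition state and C7-C8 with a bond order of 1.51. On either side of C2 stand C2-C5 with a bond order of 1.09 and C2-C7 with a bond order of 1.10. On either side of C11 stand C4-C11 with a bond order of 1.12 and C11-C8 with a bond order of 1.16. Within the bridge, the structure has O9-C10 with a bond order of 1.39.

How far have the two breaking bonds come at the saddle point? The bond order of C2-C10 at the transition state, 0.65, is larger than that of C11-O9, 0.46. Along the path the bonds change in one stage, with a synchronicity of 0.73 at the transition state. C2-C10 has made 28% of its change in bond order at the transition state, and C11-O9 has made 49% of its change in bond order. The two breaking bonds have made 39% of their change in bond order on average. The blind forecast that the transition state would be central does not hold: this is an early transition state.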